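I start with what is drawn. `COc1cccc([N:1]=[N+:6]=[N-:7])c1.CO[C:9]#[CH:3]>>COc1cccc(-[n:1]2[n:6][n:7][c:9](OC)[cH:3]2)c1` N1 is the end of the azide chain N1, N6, N7, and it carries the benzene ring with its methoxy group. C9 and C3 are the two alkyne carbons. C9 carries a methoxy group through its oxygen, and C3 carries one hydrogen.

As drawn, from left to right, this step is a 1,3-dipolar cycloaddition of an azide to an alkyne.

I read the bonds next. Two bonds form, N1-C3 and N7-C9. The product ring has five atoms: N1, N6, N7, C9 and C3. N6 stays between N1 and N7. In the product, N1 still carries the benzene ring and C9 still carries the methoxy group.

Now the structures behind the energies. The saddle point and the minima on both sides were optimised at B3LYP-D3(BJ)/def2-SVP, in the gas phase. Every other level is a single point on those geometries. I have three questions. How high is the saddle point at the geometry's own level? What do the two other levels give? How far does each lie from the reference?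

Unless something else is named, an energy here is an electronic energy at B3LYP-D3(BJ)/def2-SVP in the gas phase and a barrier is counted from the separated molecules.

I begin with the geometry's own level. The calculation finds a barrier that comes to 15.7 kcal/mol above the separated molecules, in electronic energy at B3LYP-D3(BJ)/def2-SVP in the gas phase. Now I change the basis set. On those geometries I get a barrier that comes to 14.4 kcal/mol above the separated molecules, in electronic energy at B3LYP-D3(BJ)/6-31G(d)//B3LYP-D3(BJ)/def2-SVP in the gas phase. Then I change the functional and the basis set at once. On the same geometries I get a barrier that comes to 22.6 kcal/mol above the separated molecules, in electronic energy at M06-2X/6-311+G(d,p)//B3LYP-D3(BJ)/def2-SVP in the gas phase.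

What about the two ends of the step? I take the levels in the same order. The geometry's own level puts the product side at a reaction energy of -79.6 kcal/mol between the separate, relaxed molecules of the two sides, in electronic energy at B3LYP-D3(BJ)/def2-SVP in the gas phase. The second level brings a reaction energy of -81.7 kcal/mol between the separate, relaxed molecules of the two sides, in electronic energy at B3LYP-D3(BJ)/6-31G(d)//B3LYP-D3(BJ)/def2-SVP in the gas phase. The third brings a reaction energy of -78.5 kcal/mol between the separate, relaxed molecules of the two sides, in electronic energy at M06-2X/6-311+G(d,p)//B3LYP-D3(BJ)/def2-SVP in the gas phase.

Back to the saddle point, and to the distance of each barrier from the reference. I take the basis-set change again. With B3LYP-D3(BJ)/def2-SVP as the reference, B3LYP-D3(BJ)/6-31G(d)//B3LYP-D3(BJ)/def2-SVP gives a barrier, counted from the separated molecules, that is 1.3 kcal/mol lower, in electronic energy in the gas phase. Then I come to the last level. With B3LYP-D3(BJ)/def2-SVP as the reference, M06-2X/6-311+G(d,p)//B3LYP-D3(BJ)/def2-SVP gives a barrier, counted from the separated molecules, that is 6.9 kcal/mol higher, in electronic energy in the gas phase.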